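I start with the drawing: `CC/[CH:8]=[CH:2]/[C:3](C)=[CH2:9].NC(=O)[CH:7]=[CH2:1]>>CC[C@@H:8]1[CH:2]=[C:3](C)[CH2:9][C@@H:7](C(N)=O)[CH2:1]1`. C8 carries an ethyl group and C2 carries a hydrogen. C3 carries a methyl group, and C9 is a methylene end. On the other molecule, C7 carries the carbamoyl group and C1 is a methylene end.

I join the ends. C9-C7 is a new bond and C8-C1 is a new bond, so a six-membered ring closes in the product. C7-C1 drops to a single bond. C9-C3 and C2-C8 each drop to a single bond, and C3-C2 rises to a double bond. The methyl group now stands on that double bond at C3.

The step drawn here, read from left to right, is a Diels-Alder reaction.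

Now the saddle point. In the calculation the reacting atoms form a ring of six atoms there, and the shape is exo. That saddle point and the minima on both sides were optimised at B3LYP-D3(BJ)/def2-SVP. Every other level I use is a single point on those same structures. Two questions stand open. How high is the barrier at each level? How far does each number lie from the one at the level of the geometry?

The setting, unless another is named: electronic energy, B3LYP-D3(BJ)/def2-SVP, the gas phase, with a barrier measured from the separated molecules. I begin where the structures were optimised, with an 11.8 kcal/mol barrier at B3LYP-D3(BJ)/def2-SVP in the gas phase, in electronic energy, above the separated molecules. I keep the basis set and leave out the dispersion term. That single point carries a 21.4 kcal/mol barrier at B3LYP/def2-SVP//B3LYP-D3(BJ)/def2-SVP in the gas phase, in electronic energy, above the separated molecules. Now I change method and basis set, and the calculation yields a 15.8 kcal/mol barrier at M06-2X/6-311+G(d,p)//B3LYP-D3(BJ)/def2-SVP in the gas phase, in electronic energy, above the separated molecules. The next single point holds a 17.7 kcal/mol barrier at ωB97X-D/6-311+G(d,p)//B3LYP-D3(BJ)/def2-SVP in the gas phase, in electronic energy, above the separated molecules. I change the basis set once again and arrive at a 19.0 kcal/mol barrier at ωB97X-D/def2-TZVP//B3LYP-D3(BJ)/def2-SVP in the gas phase, in electronic energy, above the separated molecules.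

And the product side? I go through the levels in the same order. I begin with a -45.2 kcal/mol reaction energy at B3LYP-D3(BJ)/def2-SVP in the gas phase, in electronic energy, between the separate, relaxed molecules of the two sides. The single point on the same basis set has a -35.4 kcal/mol reaction energy at B3LYP/def2-SVP//B3LYP-D3(BJ)/def2-SVP in the gas phase, in electronic energy, between the separate, relaxed molecules of the two sides. Next stands a -46.1 kcal/mol reaction energy at M06-2X/6-311+G(d,p)//B3LYP-D3(BJ)/def2-SVP in the gas phase, in electronic energy, between the separate, relaxed molecules of the two sides. After it I write down a -47.7 kcal/mol reaction energy at ωB97X-D/6-311+G(d,p)//B3LYP-D3(BJ)/def2-SVP in the gas phase, in electronic energy, between the separate, relaxed molecules of the two sides. The last entry is a -45.8 kcal/mol reaction energy at ωB97X-D/def2-TZVP//B3LYP-D3(BJ)/def2-SVP in the gas phase, in electronic energy, between the separate, relaxed molecules of the two sides.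

Now I return to the barrier and take the shifts, again in the same order. What does the dispersion term do?

At B3LYP-D3(BJ)/def2-SVP, in electronic energy, the D3(BJ) dispersion term lowers the barrier, counted from the separated molecules, by 9.6 kcal/mol. I go on to the next single point. In electronic energy in the gas phase, the change from B3LYP-D3(BJ)/def2-SVP to M06-2X/6-311+G(d,p)//B3LYP-D3(BJ)/def2-SVP raises the barrier, counted from the separated molecules, by 4.0 kcal/mol. I ask the same of the next one. In electronic energy in the gas phase, the change from B3LYP-D3(BJ)/def2-SVP to ωB97X-D/6-311+G(d,p)//B3LYP-D3(BJ)/def2-SVP raises the barrier, counted from the separated molecules, by 5.9 kcal/mol. One level remains. In electronic energy in the gas phase, the change from B3LYP-D3(BJ)/def2-SVP to ωB97X-D/def2-TZVP//B3LYP-D3(BJ)/def2-SVP raises the barrier, counted from the separated molecules, by 7.2 kcal/mol.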